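The reactant is a selenoxide: selenium carries a methyl group, a doubly bonded oxygen and a two-carbon chain that ends in a cyano group. The whole step is `C[Se@:2](=[O:7])[CH2:6][CH2:5]C#N>>C[Se:2][OH:7].N#C[CH:5]=[CH2:6]`. As drawn, H5-O7 forms, while H5-C5 and C6-Se2 break; a selenenic acid and an alkene bearing the cyano group leave. The reacting atoms form a ring of five atoms at the transition state. In the calculation, at the product end of the path the product molecules lie side by side in one complex.

In the order reactant end of the path, transition state, product end, the bonds that change have these Wiberg orders (IAO basis, at B3LYP-D3(BJ)/def2-SVP): H5-O7 0.04, 0.46, 0.85; H5-C5 0.87, 0.42, 0.02; C6-Se2 0.83, 0.63, 0.05; C5-C6 1.01, 1.22, 1.83; Se2-O7 1.21, 1.08, 0.91. H5-C5 joins the migrating hydrogen to the carbon that bears the cyano group, and C6-Se2 ties the neighbouring methylene carbon to selenium. For these bonds, among the bonds that form or break the one furthest along at the transition state is H5-C5, which breaks, at 53% of its change in bond order; the one least far along is C6-Se2, which breaks, at 26%.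

Again reactant end, transition state, product end of the path: the named atoms' IAO charges, at B3LYP-D3(BJ)/def2-SVP, in e: H5 0.19, 0.25, 0.33; C5 -0.29, -0.36, -0.20; C6 -0.39, -0.29, -0.21; Se2 1.08, 0.84, 0.40; O7 -0.86, -0.70, -0.65. Se2 is the selenium centre, bonded in the drawing to the methyl group, to O7 and to the methylene carbon C6. According to the computed charges, the largest shift toward negative charge among the named atoms on the way to the transition state is Se2's: 0.24 e. O7 is the oxygen drawn doubly bonded to selenium, and it ends in the hydroxyl group of the selenenic acid. The same analysis shows that on the way to the transition state O7 has become more positive by 0.16 e: the largest such shift among the named atoms. Added up over the changing bonds that end at one atom, the Wiberg orders at the reactant end of the path, at the transition state and at the product end come to: Se2 (C6-Se2 and Se2-O7): 2.04, 1.71, 0.96, at the transition state neither lowest nor highest by as much as 0.10; O7 (H5-O7 and Se2-O7): 1.25, 1.54, 1.76, at the transition state neither lowest nor highest by as much as 0.10. For the elimination that releases the alkene from selenium, the calculation gives an 18.0 kcal/mol barrier in electronic energy above the reactant at its lowest located minimum at M06-2X/def2-TZVP//B3LYP-D3(BJ)/def2-SVP in the gas phase.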